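`O=S(=O)(c1ccccc1)[CH:9]=[N+:4]=[N-:1].CS[C:7]#[CH:5]`

C9 of the diazo compound `O=S(=O)(c1ccccc1)[CH:9]=[N+:4]=[N-:1]` carries one hydrogen and a phenylsulfonyl group, attached through its sulfur atom; C9 is also double-bonded to N4, which bears a formal positive charge, and the end nitrogen N1 bears a formal negative charge. The alkyne `CS[C:7]#[CH:5]` is terminal: C5 carries one hydrogen, and C7 carries a methylthio group, likewise attached through sulfur. The product `CS[C:7]1=[CH:5][N:1]=[N:4][C@@H:9]1S(=O)(=O)c1ccccc1` is a single molecule that holds every atom of the two reactants. As drawn, from left to right, this step is a 1,3-dipolar cycloaddition of a diazo compound to an alkyne.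

The new bonds are C9-C7 and N1-C5: two bonds form, and no bond is drawn as breaking. The ring of the product is five-membered, with the atoms in the sequence C9, N4, N1, C5, C7. C9-N4 drops to a single bond. The triple bond C7-C5 of the alkyne becomes a double bond in the ring. The product has no formal charges, and its two nitrogens, N4 and N1, share a double bond. The carbon bearing the phenylsulfonyl group is bonded to the carbon bearing the methylthio group, which places these two groups on adjacent ring atoms, while C5, with its hydrogen, is the ring carbon bonded to N1. C9 in the product has four single bonds, to hydrogen, sulfur, N4 and C7, and it is drawn as a stereocentre with one configuration.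

Only the level of the energy changes: the geometries are those of B3LYP-D3(BJ)/def2-SVP; a reaction energy is the difference between the separate, relaxed molecules of the two sides; the energies are electronic, in the gas phase. From B3LYP/def2-SVP to B3LYP-D3(BJ)/def2-SVP this step's reaction energy goes from -49.7 kcal/mol to -61.0 kcal/mol, a shift of -11.3 kcal/mol. Within the class, over 479 counted steps, the shift has a median of -7.3 kcal/mol, eight of ten from -9.5 kcal/mol to -5.5 kcal/mol; this step is among those counted and lies under that span. For a further step of this class, take 7.3 kcal/mol off its reaction energy at B3LYP/def2-SVP to estimate the one at B3LYP-D3(BJ)/def2-SVP, with a margin of 2.2 kcal/mol (how far the span above reaches from its median); that margin is on the change of level alone. This step by the rule: -49.7 kcal/mol less 7.3 kcal/mol comes to -57.0 kcal/mol; the value computed at B3LYP-D3(BJ)/def2-SVP is -61.0 kcal/mol, 4.0 kcal/mol away, outside the margin.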